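In `COC(=O)C[Se:4]C.C[C:6](=[O:8])[O:2][OH:7]>>COC(=O)C[Se@@:4](C)=[O:7].C[C:6]([OH:8])=[O:2]`, which happens first at O7: the new bond to selenium or the loss of its hydrogen? As drawn, from left to right, this step is an oxidation of a selenide to the selenoxide by a peracid. Partner A is `COC(=O)C[Se:4]C`, which bears Se4, and partner B is `C[C:6](=[O:8])[O:2][OH:7]`, which bears O2, H7, C6, O7 and O8.

In partner A the selenium carries a methyl group and a methylene group, and that methylene group bears the methyl ester. In partner B two oxygens link H7 to the carbonyl carbon C6: O7 holds the hydrogen, O2 stands on C6, and O8 is the carbonyl oxygen. Comparing the two sides of the drawing gives the changes. Se4-O7 forms and O7-O2 breaks, so O7 passes from O2 to selenium. H7 moves from O7 to O8, so O7-H7 breaks and H7-O8 forms. On the acid side, O2-C6 rises to a double bond and C6-O8 drops to a single bond, so the product acid has its hydroxyl group at O8 and its carbonyl oxygen at O2. Three questions arise from this drawing. Do these changes run through an intermediate? How far has each bond come at the saddle point? Which partner supplies electrons, and what does each pay to reach that geometry?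

The path runs in one stage, and the saddle point is early. Bond orders are Wiberg bond orders in the IAO basis and charges are IAO charges, at B3LYP-D3(BJ)/def2-SVP. At O7 the path opens with O7-O2 measuring 1.43 Å at the reactant end of the path and O7-H7 measuring 0.99 Å. The optimised saddle point has lengths of 2.29 Å for Se4-O7 and 1.73 Å for H7-O8 and 1.00 Å for O7-H7 and 1.79 Å for O7-O2 at the transition state. In bond order, Se4-O7 has covered 35% of the way to its product bond order, and O7-O2 has covered 44% of the way to its product bond order. For the migrating hydrogen, H7-O8 has covered 10% of the way to its product bond order, and O7-H7 has covered 4% of the way to its product bond order. The four forming and breaking bonds have made 23% of their change in bond order on average. Along the path Se4-O7 changes before O7-H7, and along the path O7-O2 changes before O7-H7. Along the path H7-O8 and O7-H7 change together.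

Which partner supplies electrons? Partner A has given up 0.40 e of charge at the transition state, and partner B has taken up 0.40 e of charge at the transition state. At selenium itself the charge runs from Se4 with a charge of 0.18 e at the reactant end of the path to Se4 with a charge of 0.48 e at the transition state. Among the frontier orbitals, the gap from the HOMO of partner A to the LUMO of partner B at B3LYP-D3(BJ)/def2-SVP, 5.5 eV, is smaller than the gap from the HOMO of partner B to the LUMO of partner A at B3LYP-D3(BJ)/def2-SVP, 7.4 eV.

Reaching this geometry has a price for each partner. The setting, unless another is named: electronic energy, ωB97M-V/def2-TZVP//B3LYP-D3(BJ)/def2-SVP, the gas phase; a barrier is measured from the separated molecules. The electronic distortion energy of partner B at B3LYP-D3(BJ)/def2-SVP in the gas phase, 22.4 kcal/mol, is larger than that of partner A, 4.2 kcal/mol. Against that stands an electronic interaction energy of -25.1 kcal/mol between the two distorted partners at the transition state at B3LYP-D3(BJ)/def2-SVP in the gas phase.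

How high is the barrier, and where does the step end? In the calculation, keeping the structures of the saddle point and of the minima on both sides as B3LYP-D3(BJ)/def2-SVP gave them, the barrier in electronic energy above the separated molecules in the gas phase is 17.8 kcal/mol at M06-2X/def2-TZVP, 8.5 kcal/mol at PBE0-D3(BJ)/def2-TZVP, 12.7 kcal/mol at ωB97X-D/def2-SVP and 14.6 kcal/mol at ωB97M-V/def2-TZVP. On the product side the step closes with a reaction energy in electronic energy between the separate, relaxed molecules of the two sides at ωB97M-V/def2-TZVP//B3LYP-D3(BJ)/def2-SVP in the gas phase that comes to -29.3 kcal/mol.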